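Next to the reacting atoms in `Fc1ccc(-c2ccc([C:3]3=[CH:10][C:5](=[O:4])[C:6](=[O:7])[O:2]3)cc2)cc1>>Fc1ccc(-c2ccc([C:3]([CH:10]=[C:5]=[O:4])=[O:2])cc2)cc1.[C-:6]#[O+:7]` sit two carbonyl oxygens, O4 on C5 and O7 on C6, and two ring carbons. C3, bonded to O2, bears a biphenyl group with fluorine at the para position of its outer ring; C10, bonded to C5, bears one hydrogen.

As drawn, from left to right, this step is a loss of carbon monoxide from a furan-2,3-dione to an alpha-oxoketene.

What is the molecule on the left? The reactant `[O:4]=[C:5]1[CH:10]=[C:3](c2ccc(-c3ccc(F)cc3)cc2)[O:2][C:6]1=[O:7]` holds a five-membered ring of O2, C3, C10, C5 and C6. C3 and C10 are the two alkene carbons of that ring. C5 and C6 are neighbouring carbonyl carbons: C5 is a ketone carbon between C10 and C6, and C6, which carries both O7 and the ring oxygen O2, is the carbon of an ester group closed into the ring.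

What stands on the right? Two separate molecules. The first, `[O:4]=[C:5]=[CH:10][C:3](=[O:2])c1ccc(-c2ccc(F)cc2)cc1`, is an open chain in which C3 links the biphenyl group to C10, O2 stands on C3 as a ketone oxygen, and C5 with O4 forms the ketene end on C10. The second, `[C-:6]#[O+:7]`, is carbon monoxide, made of C6 and O7 and drawn with a negative formal charge on C6 and a positive one on O7.

Which bonds are gone, and which are new? O2-C6 breaks and C6-C5 breaks. No bond joins two atoms that were unbonded on the left. Among the pairs that stay bonded, O2-C3 rises to a double bond, C10-C3 drops to a single bond, C5-C10 rises to a double bond, and C6-O7 rises to a triple bond.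

The comparison is of electronic energies in the gas phase; the geometries come from B3LYP-D3(BJ)/def2-SVP and stay the same at both levels; reaction energies are differences between the separate, relaxed molecules of the two sides. For this step the calculation gives a reaction energy of 19.7 kcal/mol at B3LYP/def2-SVP and of 22.7 kcal/mol at B3LYP-D3(BJ)/def2-SVP, a shift of +3.0 kcal/mol. Over 350 counted steps of this class, the shift has a median of +3.0 kcal/mol, eight of ten from +2.6 kcal/mol to +3.2 kcal/mol; this step, one of those counted, lies inside that span. For a further step of this class, its reaction energy at B3LYP/def2-SVP plus 3.0 kcal/mol stands for the one at B3LYP-D3(BJ)/def2-SVP, usually to within 0.4 kcal/mol, as far as that span reaches from the median; such a margin covers the move from one level to the other and says nothing of the error left at the second. On this step 19.7 kcal/mol plus 3.0 kcal/mol gives 22.7 kcal/mol, which is the value computed at B3LYP-D3(BJ)/def2-SVP to the tenth.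

How often such an estimate holds was counted on some computed cases of the class; for further cases it may hold less often.

B3LYP-D3(BJ)/def2-SVP puts this step's reaction energy too high: on the same geometries ωB97M-V/def2-TZVP gives +14.4 kcal/mol.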